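Two bonds have to be dealt with in `C1CC([C:4]([O:8][CH2:6][C:5]#[CH:9])=[CH2:2])C1>>C1CC([C:4](=[O:8])[CH2:2][CH:9]=[C:5]=[CH2:6])C1`: C2-C9 has to be made and O8-C6 has to be broken. The step drawn here, read from left to right, is a propargyl Claisen-type [3,3]-sigmatropic rearrangement to an allene.

The reactant, `[CH:9]#[C:5][CH2:6][O:8][C:4](=[CH2:2])C1CCC1`, is an enol ether. Carbon C4 carries three groups: a cyclobutyl ring of four carbons, the oxygen O8, and the methylene end C2, joined to C4 by a double bond. O8 links C4 to the propargyl group, whose methylene C6 is bonded to C5, and C5 is joined to C9 by a triple bond. C9 is the alkyne end and bears one hydrogen. Read along the chain, the reacting atoms run C2, C4, O8, C6, C5, C9, with C2 and C9 as its two ends and no bond between them in the reactant. At the saddle point these six atoms form a ring. The cyclobutyl ring stands on C4 as a substituent, and none of its bonds changes.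

On the oxygen side, O8-C6 breaks, C4-O8 rises to a double bond, and C2-C4 drops to a single bond. On the alkyne side, C2-C9 forms, C5-C9 drops to a double bond, and C6-C5 rises to a double bond. The product, `[CH2:6]=[C:5]=[CH:9][CH2:2][C:4](=[O:8])C1CCC1`, is new in two places: C4 is now a ketone carbon bearing O8, the cyclobutyl ring and the methylene C2, and C9, C5 and C6 make up an allene, with C9 bearing C2 and one hydrogen and C6 a methylene with two hydrogens.

In this class one molecule passes through the saddle point; level, geometries and harmonic frequencies: B3LYP-D3(BJ)/def2-SVP, gas phase; both barriers count from the reactant at its lowest located minimum. Zero-point energy is what a molecule's vibrations keep at absolute zero; a barrier takes in its change from starting point to saddle point. A correction of -1.3 kcal/mol leads from 28.3 kcal/mol in electronic energy to 27.0 kcal/mol with zero-point energy. In the 177 reactions counted for this class the median correction is -1.8 kcal/mol, four in five from -2.0 kcal/mol to -1.1 kcal/mol. A margin of 0.7 kcal/mol around the electronic barrier less 1.8 kcal/mol took in at least four in five of these reactions: keep it for a further reaction. What the median correction gives here, 26.5 kcal/mol, misses the computed 27.0 kcal/mol by 0.5 kcal/mol: inside the margin.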